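In `C[C:1]1=[N+:9]([O-:2])CCC1` the carbon C1 carries a methyl group and is double-bonded to N9, which bears a formal positive charge and the formally negative oxygen O2; C1 and N9 both belong to a five-membered ring. In `C[C:3]#[C:7]OC` the triple bond joins C7, which carries a methoxy group, to C3, which carries a methyl group. The reaction as drawn is `C[C:1]1=[N+:9]([O-:2])CCC1.CO[C:7]#[C:3]C>>CO[C:7]1=[C:3](C)[C@:1]2(C)CCC[N:9]2[O:2]1`. The step drawn here, read from left to right, is a 1,3-dipolar cycloaddition of a nitrone to an alkyne. Two bonds form, C1-C3 and O2-C7, and C1-N9 drops to a single bond. The link between C3 and C7 is drawn as a double bond in the product, within a new ring of C1, C3, C7, O2 and N9.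

The forecaster expected the methyl groups on C1 and C3 to raise the barrier above that of a simple unsubstituted nitrone and alkyne. The forecaster judged the alkyne to be electron rich and the nitrone to be a fairly electron-rich dipole. The forecaster concluded that this pairing would not be strongly activated. The forecaster reasoned that turning the triple bond and the nitrone pi system into two new sigma bonds and a ring double bond would be strongly favourable. The forecaster thought that the fused rings would cost little and that conjugation of the enol ether oxygen with the new double bond would add a little stabilization.

Unless something else is named, barriers are counted from the separated molecules and given in electronic energy, in the gas phase, at ωB97M-V/def2-TZVP//B3LYP-D3(BJ)/def2-SVP. For the bare electronic energy the calculation finds a 13.4 kcal/mol barrier at ωB97M-V/def2-TZVP//B3LYP-D3(BJ)/def2-SVP in the gas phase, in electronic energy, above the separated molecules. Concerning the barrier, the blind forecast of 19.0 kcal/mol for the barrier in electronic energy above the separated molecules at ωB97M-V/def2-TZVP//B3LYP-D3(BJ)/def2-SVP in the gas phase turned out 5.6 kcal/mol too high.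

The same saddle point can be quoted in other kinds of energy. Adding zero-point energy yields a 14.7 kcal/mol barrier at ωB97M-V/def2-TZVP//B3LYP-D3(BJ)/def2-SVP in the gas phase, in electronic energy with zero-point energy, above the separated molecules. Enthalpy comes to a 13.9 kcal/mol barrier at ωB97M-V/def2-TZVP//B3LYP-D3(BJ)/def2-SVP in the gas phase, in enthalpy, above the separated molecules. The first free-energy value is a 29.2 kcal/mol barrier at ωB97M-V/def2-TZVP//B3LYP-D3(BJ)/def2-SVP in the gas phase, in free energy (harmonic, 1 atm), above the separated molecules. The treatment of low modes after Grimme gives each vibration an entropy between that of a harmonic oscillator and that of a free rotor, closer to the rotor the softer the vibration, and it leaves zero-point energy and enthalpy harmonic. With that treatment the calculation arrives at a 28.8 kcal/mol barrier at ωB97M-V/def2-TZVP//B3LYP-D3(BJ)/def2-SVP in the gas phase, in free energy (low modes after Grimme, 1 atm), above the separated molecules. Passing to the other standard state yields a 27.3 kcal/mol barrier at ωB97M-V/def2-TZVP//B3LYP-D3(BJ)/def2-SVP in the gas phase, in free energy (harmonic, 1 M), above the separated molecules. Its companion value is a 27.0 kcal/mol barrier at ωB97M-V/def2-TZVP//B3LYP-D3(BJ)/def2-SVP in the gas phase, in free energy (low modes after Grimme, 1 M), above the separated molecules.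

The path leads to a reaction energy of -47.3 kcal/mol at ωB97M-V/def2-TZVP//B3LYP-D3(BJ)/def2-SVP in the gas phase, in electronic energy, between the minima at the two ends of the path. The same two minima show a reaction energy of -41.3 kcal/mol at B3LYP-D3(BJ)/def2-SVP in the gas phase, in electronic energy, between the minima at the two ends of the path. The separated molecules give a reaction energy of -56.3 kcal/mol at ωB97M-V/def2-TZVP//B3LYP-D3(BJ)/def2-SVP in the gas phase, in electronic energy, between the separate, relaxed molecules of the two sides. The blind forecast of -38.0 kcal/mol for the reaction energy in electronic energy between the separate, relaxed molecules of the two sides at ωB97M-V/def2-TZVP//B3LYP-D3(BJ)/def2-SVP in the gas phase turned out 18.3 kcal/mol too high.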